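Notes to self, starting from the drawing. The nitrone `CC/[CH:6]=[N+:1](/C)[O-:9]` has an ethyl group on C6 and a methyl group on N1. O9 is bonded to N1, with the formal negative charge on O9 and the formal positive charge on N1. The alkene `CCC[CH:7]=[CH2:4]` has a propyl group on C7, while C4 is a bare methylene end. So one reacting carbon of each partner bears an alkyl chain, and C4 alone bears none.

The fork comes from how the two partners line up. Two bonds form on every path, and the reacting atoms form a ring of five atoms at the transition state. Along the way C6-N1 drops to a single bond, and the alkene bond between C7 and C4 drops to a single bond as well. Substituted carbon at oxygen means that C6-C4 and O9-C7 form, as in `CC/[CH:6]=[N+:1](/C)[O-:9].CCC[CH:7]=[CH2:4]>>CCC[C@@H:7]1[O:9][N:1](C)[C@H:6](CC)[CH2:4]1`. Substituted carbon at carbon means that C6-C7 and O9-C4 form, as in `CC/[CH:6]=[N+:1](/C)[O-:9].CCC[CH:7]=[CH2:4]>>CCC[C@@H:7]1[C@@H:6](CC)[N:1](C)[O:9][CH2:4]1`. Each of these two connectivities then comes in an exo and an endo form, which makes four paths from the same two molecules.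

What would one guess from the structures alone? The forecaster reasoned that C6 would prefer to reach the unsubstituted terminus C4. The forecaster argued that O9 would tolerate the propyl-bearing C7 far better. The forecaster thought that joining C6 to C7 would force the ethyl and propyl groups into direct contact. The forecaster judged that both paths with the substituted carbon at oxygen should lie below both paths with the substituted carbon at carbon. With only alkyl groups present, endo should meet nothing but repulsion from the groups on N1 and C6. The forecaster expected that exo would lie below endo in each pair. The full expected sequence would run exo at oxygen, endo at oxygen, exo at carbon, endo at carbon.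

Now the energies. Here the level is ωB97M-V/def2-TZVP//B3LYP-D3(BJ)/def2-SVP in the gas phase, energies are told in electronic energy and a barrier is measured from the separated molecules, save where something else is named. As for the four barriers in the calculation, the blind forecast that the barriers would rise in the order the exo substituted carbon at oxygen path, the endo substituted carbon at oxygen path, the exo substituted carbon at carbon path and the endo substituted carbon at carbon path holds as far as the calculation tells them apart: in rising order of the barrier in electronic energy above the separated molecules at ωB97M-V/def2-TZVP//B3LYP-D3(BJ)/def2-SVP in the gas phase: the exo substituted carbon at oxygen path, 13.3 kcal/mol; the endo substituted carbon at oxygen path, 14.8 kcal/mol; the endo substituted carbon at carbon path, 16.5 kcal/mol, and the exo substituted carbon at carbon path, 17.2 kcal/mol, about the same.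

Next, the saddle points behind those barriers. One note for later reading: by bond order is meant the Wiberg bond order in the IAO basis, at B3LYP-D3(BJ)/def2-SVP.

Start with the pair C6-C4 and O9-C7 in its exo form. The optimised structure has lengths of 2.17 Å for C6-C4 and 2.17 Å for O9-C7 at the transition state of the exo substituted carbon at oxygen path. C6-C4 has made 40% of its change in bond order, and O9-C7 has made 34% of its change in bond order. The transition state of the exo substituted carbon at oxygen path is early.

The other connectivity pairs C6 with C7 and O9 with C4. Its endo saddle point has lengths of 2.14 Å for C6-C7 and 2.12 Å for O9-C4 at the transition state of the endo substituted carbon at carbon path. C6-C7 has made 43% of its change in bond order, and O9-C4 has made 38% of its change in bond order. The transition state of the endo substituted carbon at carbon path is central.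

Its exo partner forms the same two bonds. That structure comes with lengths of 2.18 Å for C6-C7 and 2.12 Å for O9-C4 at the transition state of the exo substituted carbon at carbon path. C6-C7 has made 42% of its change in bond order, and O9-C4 has made 38% of its change in bond order. The transition state of the exo substituted carbon at carbon path is early.

One path remains, with C6-C4 and O9-C7 again. Its saddle point has lengths of 2.17 Å for C6-C4 and 2.16 Å for O9-C7 at the transition state of the endo substituted carbon at oxygen path. C6-C4 has made 40% of its change in bond order, and O9-C7 has made 35% of its change in bond order. The transition state of the endo substituted carbon at oxygen path is early.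

Now the pairwise gaps. For the two paths that join O9 to C7, the exo substituted carbon at oxygen path is favoured over the endo substituted carbon at oxygen path, of the paths computed, and the barrier in electronic energy above the separated molecules at ωB97M-V/def2-TZVP//B3LYP-D3(BJ)/def2-SVP in the gas phase of the endo substituted carbon at oxygen path lies 1.5 kcal/mol above that of the exo substituted carbon at oxygen path. Across the two exo paths, the barrier in electronic energy above the separated molecules at ωB97M-V/def2-TZVP//B3LYP-D3(BJ)/def2-SVP in the gas phase of the exo substituted carbon at carbon path lies 3.9 kcal/mol above that of the exo substituted carbon at oxygen path. Across connectivity and shape at once, the barrier in electronic energy above the separated molecules at ωB97M-V/def2-TZVP//B3LYP-D3(BJ)/def2-SVP in the gas phase of the exo substituted carbon at oxygen path lies 3.2 kcal/mol below that of the endo substituted carbon at carbon path. The whole series spans a range of 3.9 kcal/mol between the lowest and the highest value of the barrier in electronic energy above the separated molecules at ωB97M-V/def2-TZVP//B3LYP-D3(BJ)/def2-SVP in the gas phase in the series.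

Last, the four products as drawn. The product `CCC[C@H]1C[C@@H](CC)N(C)O1` comes with a reaction energy of -33.6 kcal/mol in electronic energy between the separate, relaxed molecules of the two sides at ωB97M-V/def2-TZVP//B3LYP-D3(BJ)/def2-SVP in the gas phase on the exo substituted carbon at oxygen path. The product `CCC[C@H]1CON(C)[C@@H]1CC` comes with a reaction energy of -31.4 kcal/mol in electronic energy between the separate, relaxed molecules of the two sides at ωB97M-V/def2-TZVP//B3LYP-D3(BJ)/def2-SVP in the gas phase on the endo substituted carbon at carbon path. The product `CCC[C@H]1CON(C)[C@H]1CC` comes with a reaction energy of -30.4 kcal/mol in electronic energy between the separate, relaxed molecules of the two sides at ωB97M-V/def2-TZVP//B3LYP-D3(BJ)/def2-SVP in the gas phase on the exo substituted carbon at carbon path. The product `CCC[C@H]1C[C@H](CC)N(C)O1` comes with a reaction energy of -35.1 kcal/mol in electronic energy between the separate, relaxed molecules of the two sides at ωB97M-V/def2-TZVP//B3LYP-D3(BJ)/def2-SVP in the gas phase on the endo substituted carbon at oxygen path.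

Does the reaction energy go along with the barrier here?

Among the four paths, in four of the five pairs that differ in both, the lower barrier in electronic energy above the separated molecules at ωB97M-V/def2-TZVP//B3LYP-D3(BJ)/def2-SVP in the gas phase goes with the lower reaction energy between the separate, relaxed molecules of the two sides, in the other one with the higher.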